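Start with what the drawings settle, and assume nothing further. The diene `CO[C:9]1=[CH:5][CH:2]=[CH:3]C1` is a five-membered ring with a methoxy group on C9, one end of the diene. The other end, C3, bears a hydrogen, and a ring methylene links C3 back to C9. The dienophile `O=C[C:6](F)=[CH2:8]` has a fluorine and an aldehyde group on C6, while C8 is a methylene end.

Two new bonds have to form, and the ends can pair in two ways. In the ortho paths, C9-C6 and C3-C8 form. In the meta paths, C9-C8 and C3-C6 form. On every path C5-C2 rises to a double bond, while C9-C5 and C2-C3 drop to single bonds. The former double bond of the dienophile, C6-C8, drops to a single bond as well. Each pairing comes in an endo and an exo form, which gives four named paths. In every transition state the aldehyde's carbonyl group is s-cis to the C6-C8 double bond, with the reacting atoms in a ring of six atoms.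

What could be guessed from this alone? The forecaster reasoned that the methoxy group would push electron density to C3. It reasoned that the aldehyde would make C8 the most electrophilic carbon of the dienophile. The forecaster expected that both ortho paths would lie below both meta paths. Within each pairing, endo should lie below exo, since the carbonyl should interact with the developing pi system. The split between the pairings should be larger than the split between endo and exo.

Next, the barriers. Energies are given in electronic energy at ωB97M-V/def2-TZVP//B3LYP-D3(BJ)/def2-SVP in the gas phase, unless something else is named, and a barrier is counted from the separated molecules. The blind forecast that the barriers would rise in the order the endo ortho path, the exo ortho path, the endo meta path and the exo meta path does not hold: in rising order of the barrier in electronic energy above the separated molecules at ωB97M-V/def2-TZVP//B3LYP-D3(BJ)/def2-SVP in the gas phase: the exo ortho path, 11.0 kcal/mol, and the endo ortho path, 11.1 kcal/mol, about the same; the exo meta path, 12.6 kcal/mol; the endo meta path, 13.9 kcal/mol.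

Can the two ortho paths be told apart? The barrier in electronic energy above the separated molecules at ωB97M-V/def2-TZVP//B3LYP-D3(BJ)/def2-SVP in the gas phase of the exo ortho path and that of the endo ortho path lie 0.1 kcal/mol apart, which counts as about the same, and the exo ortho path and the endo ortho path lie too close to name a winner. What separates them from the meta paths? The barrier in electronic energy above the separated molecules at ωB97M-V/def2-TZVP//B3LYP-D3(BJ)/def2-SVP in the gas phase of the exo meta path lies 1.6 kcal/mol above that of the exo ortho path. For the endo meta path, the barrier in electronic energy above the separated molecules at ωB97M-V/def2-TZVP//B3LYP-D3(BJ)/def2-SVP in the gas phase of the endo meta path lies 2.9 kcal/mol above that of the exo ortho path. The series covers a range of 2.9 kcal/mol between the lowest and the highest value of the barrier in electronic energy above the separated molecules at ωB97M-V/def2-TZVP//B3LYP-D3(BJ)/def2-SVP in the gas phase in the series.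

A barrier alone leaves open what the transition states look like. How far has each new bond come? Bond orders are Wiberg bond orders in the IAO basis and charges are IAO charges, at B3LYP-D3(BJ)/def2-SVP. The transition state is early in all four paths. C9-C6 has covered 12% of the way to its product bond order at the transition state of the endo ortho path, and C3-C8 has covered 51% of the way to its product bond order. C3-C8 is further along than C9-C6 at the transition state of the endo ortho path. C9-C6 has covered 13% of the way to its product bond order at the transition state of the exo ortho path, and C3-C8 has covered 50% of the way to its product bond order. C3-C8 is further along than C9-C6 at the transition state of the exo ortho path.

The meta pairing has its own bonds to inspect. C9-C8 has covered 48% of the way to its product bond order at the transition state of the endo meta path, and C3-C6 has covered 30% of the way to its product bond order. C9-C8 has covered 48% of the way to its product bond order at the transition state of the exo meta path, and C3-C6 has covered 30% of the way to its product bond order.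

What charges do the two carbons of the dienophile carry on each path? The endo ortho transition state has -0.26 e on C8 at the transition state of the endo ortho path beside 0.17 e on C6. The exo ortho transition state has -0.26 e on C8 at the transition state of the exo ortho path beside 0.17 e on C6. The endo meta transition state has -0.31 e on C8 at the transition state of the endo meta path beside 0.22 e on C6. The exo meta transition state has -0.31 e on C8 at the transition state of the exo meta path beside 0.22 e on C6.

One question remains: how do the four products compare with the starting molecules? In rising order of the reaction energy in electronic energy between the separate, relaxed molecules of the two sides at ωB97M-V/def2-TZVP//B3LYP-D3(BJ)/def2-SVP in the gas phase: the exo meta path, -29.6 kcal/mol, and the exo ortho path, -29.6 kcal/mol, and the endo meta path, -28.9 kcal/mol, about the same; the endo ortho path, -27.4 kcal/mol.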